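Notes on this one, starting from what the forecaster had in hand. It saw the two structures, the bonds that change, the level, the medium and the question asked. It saw no number of the calculation: no energy, no length, no bond order.

The step as drawn: `CN(C)C(=O)[C:6]#[N+:2][S-:5].CC(C)(C)[C:9]#[CH:4]>>CN(C)C(=O)[c:6]1[n:2][s:5][cH:4][c:9]1C(C)(C)C`. The step drawn here, read from left to right, is a 1,3-dipolar cycloaddition of a nitrile sulfide to an alkyne. Partner A is `CN(C)C(=O)[C:6]#[N+:2][S-:5]`, which bears N2, S5 and C6, and partner B is `[CH:4]#[C:9]C(C)(C)C`, which bears C4 and C9.

Read the drawing before anything else. In partner A the chain runs S5, N2, C6, and C6 carries the dimethylamide group through its carbonyl carbon. In partner B the triple bond joins C4, which carries one hydrogen, to C9, which carries the tert-butyl group. C6-C9 and S5-C4 form. The product is drawn with a five-membered ring. In that product C9, with its tert-butyl group, is bonded to C6, with its dimethylamide group, and C4 keeps its hydrogen and is bonded to S5.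

From those drawings the forecaster reasoned that the strong pull toward the ring product should put the saddle point early, with both new bonds still long. It reasoned that the dimethylamide group on C6 should draw electrons away and lower the frontier orbitals of partner A, and that this would make partner A a better acceptor toward a plain alkyl alkyne. The forecaster judged that partner B should be neither donor nor acceptor to any serious degree, and it weighed the barrier above the encounter complex on that footing. The forecaster reasoned that large soft sulfur should bond to C4 over a longer reach, and it expected the S5-C4 separation at the saddle point to exceed the C6-C9 contact.

Now the calculation. The search along the path lands on a saddle point with a single imaginary frequency of 346i cm-1. Along the path the bonds change in one stage.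

Take the carbon-carbon contact: the optimised structure has C6-C9 at 2.39 Å at the transition state, and the forecast of 2.25 Å for C6-C9 came out 0.14 Å too short, which counts as a hit. On the sulfur side there is S5-C4 at 2.66 Å. The forecast of 2.55 Å for S5-C4 came out 0.11 Å too short, which counts as a hit. For scale, the finished ring has C6-C9 at 1.45 Å at the product end of the path and S5-C4 at 1.72 Å.

Next, bonding in place of distance. The bond orders are of Wiberg's kind, in the IAO basis and the charges are IAO charges, at B3LYP-D3(BJ)/def2-SVP. The new contacts carry C6-C9 with a bond order of 0.23 at the transition state and S5-C4 with a bond order of 0.25. Alongside them stand C6-N2 with a bond order of 2.16 and C9-C4 with a bond order of 2.60. As for progress, C6-C9 has covered 19% of the way to its product bond order, and S5-C4 has covered 21% of the way to its product bond order. On average the two forming bonds stand at 20% of their change in bond order. S5-C4 and C6-C9 are about equally far along at the transition state. The blind forecast that the transition state would be early holds: the saddle point is early. Of the stretching of the two forming bonds in the imaginary mode, C6-C9 makes up 70%.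

What about charge on the reacting ends? On S5 the calculation has a charge of -0.06 e on S5 at the reactant end of the path, then a charge of 0.08 e on S5 at the transition state. On C4 the pair is a charge of -0.25 e on C4 at the reactant end of the path and a charge of -0.23 e on C4 at the transition state. Over the two partners, partner A has given up 0.03 e of charge at the transition state, and partner B has taken up 0.03 e of charge at the transition state.

Now the energies, orbitals included. The level is M06-2X/def2-TZVP//B3LYP-D3(BJ)/def2-SVP in the gas phase and the energies are given in electronic energy, unless something else is named; a barrier is counted from the complex of the two partners. Partner A has the HOMO of partner A at -6.2 eV at B3LYP-D3(BJ)/def2-SVP and the LUMO of partner A at -1.9 eV at B3LYP-D3(BJ)/def2-SVP. Partner B has the HOMO of partner B at -7.3 eV at B3LYP-D3(BJ)/def2-SVP and the LUMO of partner B at 1.3 eV at B3LYP-D3(BJ)/def2-SVP. The gap from the HOMO of partner B to the LUMO of partner A at B3LYP-D3(BJ)/def2-SVP, 5.4 eV, is smaller than the gap from the HOMO of partner A to the LUMO of partner B at B3LYP-D3(BJ)/def2-SVP, 7.6 eV.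

Getting the partners into saddle-point shape has a price. The electronic distortion energy of partner B at B3LYP-D3(BJ)/def2-SVP in the gas phase, 11.4 kcal/mol, is smaller than that of partner A, 14.6 kcal/mol. Against that stands an electronic interaction energy of -17.9 kcal/mol between the two distorted partners at the transition state at B3LYP-D3(BJ)/def2-SVP in the gas phase. The 14.6 kcal/mol of electronic energy to distort partner A, the 11.4 kcal/mol of electronic energy to distort partner B and the electronic interaction energy of -17.9 kcal/mol between them add up to the barrier of 8.1 kcal/mol in electronic energy above the separated molecules at B3LYP-D3(BJ)/def2-SVP in the gas phase.

Across the whole step the calculation has a reaction energy of -75.8 kcal/mol in electronic energy between the minima at the two ends of the path at M06-2X/def2-TZVP//B3LYP-D3(BJ)/def2-SVP in the gas phase. For the climb itself it arrives at a barrier of 19.6 kcal/mol in electronic energy above the complex of the two partners at M06-2X/def2-TZVP//B3LYP-D3(BJ)/def2-SVP in the gas phase. The blind forecast of 12.0 kcal/mol for the barrier in electronic energy above the complex of the two partners at M06-2X/def2-TZVP//B3LYP-D3(BJ)/def2-SVP in the gas phase came out 7.6 kcal/mol too low.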